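Start with the drawings. The 2-pyridyl member is `c1ccc([C:2]2=[CH:3][CH2:5]S[CH2:1]2)nc1` and the cyclobutyl member is `C1CC([C:2]2=[CH:3][CH2:5]S[CH2:1]2)C1`. Both are five-membered rings with one sulfur. H1 sits on C1 and H5 on C5, and both of these carbons are bonded to the sulfur. C2-C3 is the double bond, with C2 bonded to C1 and C3 bonded to C5. The varied group stands on C2, next to C1, which loses H1. The 2-pyridyl reaction as drawn: `c1ccc([C:2]2=[CH:3][CH2:5]S[CH2:1]2)nc1>>c1ccc(-[c:2]2[cH:3][cH:5]s[cH:1]2)nc1.[H][H]`. H1-H5 forms, and H1-C1 and C5-H5 break.

The forecaster pictured the cyclobutyl group as a weakly donating alkyl group close to an unsubstituted reference. It reasoned that the 2-pyridyl ring would conjugate with the C2-C3 double bond in the reactant. It argued that the transition state should profit from that conjugation more than the localized reactant would. It also thought the pyridyl group would withdraw some electron density and help the carbon losing a hydrogen. The forecaster expected the 2-pyridyl member to have the lower barrier. It argued that the gap should stay limited because the effects would act through one bond and the reactant would already share part of the conjugation.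

Energies are given in electronic energy at ωB97M-V/def2-TZVP//B3LYP-D3(BJ)/def2-SVP in the gas phase and a barrier is counted from the reactant at its lowest located minimum, unless something else is named. The blind forecast that the 2-pyridyl member would have the lower barrier holds: the barrier in electronic energy above the reactant at its lowest located minimum at ωB97M-V/def2-TZVP//B3LYP-D3(BJ)/def2-SVP in the gas phase for the cyclobutyl member, 65.1 kcal/mol, is higher than that for the 2-pyridyl member, 62.9 kcal/mol. On the size of the gap, the blind forecast of 1.4 kcal/mol for the gap by which the 2-pyridyl member would lie below the other, both barriers taken in electronic energy above the reactant at its lowest located minimum at ωB97M-V/def2-TZVP//B3LYP-D3(BJ)/def2-SVP in the gas phase, came out 0.8 kcal/mol too small, which counts as a hit. Member against member, the barrier in electronic energy above the reactant at its lowest located minimum at ωB97M-V/def2-TZVP//B3LYP-D3(BJ)/def2-SVP in the gas phase of the cyclobutyl member lies 2.2 kcal/mol above that of the 2-pyridyl member.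

Now the transition states. The group stands on C2, next to C1. The bond to look at now is H1-C1, then C5-H5 on the far side of the sulfur. By bond order is meant the Wiberg bond order in the IAO basis, at B3LYP-D3(BJ)/def2-SVP. H1-C1 at the transition state of the 2-pyridyl member, 1.53 Å, and C5-H5, 1.55 Å, are about the same. At the transition state of the 2-pyridyl member, C5-H5 and H1-C1 are about equally far along. Same two bonds in the other member: H1-C1 at the transition state of the cyclobutyl member, 1.54 Å, and C5-H5, 1.54 Å, are about the same. At the transition state of the cyclobutyl member, H1-C1 and C5-H5 are about equally far along.

Setting the two saddle points side by side, the two members are about the same in the H1-H5 distance, the H1-C1 distance, the C5-H5 distance, the mean share of their change in bond order that the three forming and breaking bonds have made and the synchronicity, all at the transition state. As for the place on the path, the transition state is central in both members.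

Where the step ends: the reaction energy in electronic energy between the separate, relaxed molecules of the two sides at ωB97M-V/def2-TZVP//B3LYP-D3(BJ)/def2-SVP in the gas phase for the 2-pyridyl member, 15.8 kcal/mol, and that for the cyclobutyl member, 16.7 kcal/mol, are about the same. One more look at the two barriers, with the energies taken at the geometry method: the barrier in electronic energy above the reactant at its lowest located minimum at B3LYP-D3(BJ)/def2-SVP in the gas phase for the 2-pyridyl member, 60.0 kcal/mol, is lower than that for the cyclobutyl member, 61.6 kcal/mol.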